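A: Look at what sits on the reacting atoms in `c12c([c:9](cc(n1)-c1cccc(c1)OC)[O-:8])cc(cc2)OC.[CH2:6](C=C)[Br:1]>>[O:8]([CH2:6]C=C)[c:9]1c2c(nc(-c3cccc(c3)OC)c1)ccc(OC)c2.[Br-:1]`. In the substrate, O8 bears the negative charge and stands on the ring carbon C9. In the allyl bromide, C6 is a methylene carbon that carries Br1 and a vinyl group.

B: Which bonds change?

A: O8-C6 forms and C6-Br1 breaks. The step is a halide displacement at carbon by an aryloxide.

B: What would one expect from those groups?

A: The forecaster reasoned that the charge on O8 would spread into the ring, and that this would soften the nucleophile. It expected this effect to raise the barrier. It reasoned that the vinyl group next to C6 would help at the transition state, and that bromide would be a good leaving group. It expected C6-Br1 to be stretched at the transition state and O8-C6 to stay long.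

B: And the saddle point?

A: The computed structure shows O8-C6 measuring 2.07 Å and C6-Br1 at 2.47 Å in the transition state, with an angle O8-C6-Br1 of 166° at the saddle. The blind guess of 2.00 Å for O8-C6 at the transition state ended up 0.07 Å too short. For the breaking bond, the forecast of 2.36 Å for C6-Br1 turned out 0.11 Å too short.

B: What are the lengths on either side?

A: For comparison, the computation yields a C6-Br1 separation of 1.98 Å at the reactant end and an O8-C6 distance of 1.44 Å at the path's end.

B: How far have the bonds changed?

A: GFN2-xTB gave the Wiberg bond orders and the charges. The saddle point carries a bond order of 0.28 for O8-C6 in the transition structure and a bond order of 0.47 for C6-Br1. On the ring side of O8, the calculation yields a bond order of 1.35 for C9-O8.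

B: Which partner gives electrons?

A: The substrate has given up charge at the saddle point, and the allyl bromide has taken up charge at the transition state.

B: What is the barrier?

A: Both energies and geometries were computed with the neural network potential OrbMol v2. Gas-phase electronic energy is meant, counted from the complex of the two partners, unless noted. The calculation gives the step a barrier of 15.4 kcal/mol. The blind forecast of 12.0 kcal/mol for the barrier was 3.4 kcal/mol too low. A single starting conformer underlies the barrier. The potential imitates ωB97M-V/def2-TZVPD.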